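The forecaster thought of a four-atom chain meeting a two-atom partner on seeing this reaction: `FC(F)(F)[C:6]([CH:2]=[CH2:3])=[O:8].C/[CH:1]=[CH:9]\c1ccco1>>C[C@@H:1]1[O:8][C:6](C(F)(F)F)=[CH:2][CH2:3][C@@H:9]1c1ccco1`.

The step drawn here, read from left to right, is a hetero-Diels-Alder reaction of a heterodiene with an alkene.

Partner A is `[CH2:3]=[CH:2][C:6](=[O:8])C(F)(F)F`, which bears C2, C3, C6 and O8, and partner B is `C/[CH:1]=[CH:9]\c1ccco1`, which bears C1 and C9. A trifluoromethyl group stands on C6, a methyl group on C1 and a furan ring on C9. Two bonds form, C3-C9 and O8-C1, and the six-membered ring of the product holds O8.

How high should the barrier be? The forecaster reasoned that the trifluoromethyl group would pull electron density out of the heterodiene. It reasoned that the alkene would be the donor, with the furyl group conjugated to C9. The forecaster argued that natural polarity would send the furan-bearing carbon toward the ring oxygen and the methyl-bearing carbon toward C3. The forecaster judged that the bonds drawn here would give a weaker electronic match, and it expected a barrier raised by that weakness.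

How long should the two forming bonds be at the transition state? The forecaster expected them to differ. It reasoned that C3 would be the most electrophilic end of the heterodiene and that the furan would help C9 carry partial positive character, so C3-C9 should be the shorter bond. The ketone oxygen was thought to be a weak electrophile, so O8-C1 should be clearly longer.

Where on the path should the saddle point stand? From that unequal pair the forecaster concluded that the transition state should lie midway between reactants and product.

How many stages does the path have? The path has a single stage. At its transition state the reacting atoms form a ring of six atoms, in the exo arrangement.

What are the lengths at that point? The optimised structure has C3-C9 measuring 2.11 Å at the transition state. The forecast of 2.15 Å for C3-C9 proved 0.04 Å too long, which counts as a hit.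

The carbon-oxygen bond is the next question, and here the calculation has O8-C1 measuring 2.09 Å. The forecast of 2.45 Å for O8-C1 proved 0.36 Å too long. Once the ring has closed, the structure shows C3-C9 measuring 1.54 Å at the product end of the path and O8-C1 measuring 1.44 Å.

How far have the bonds come at the saddle point? For this question, by bond order is meant the Wiberg bond order in the IAO basis, by charge the IAO charge, at B3LYP-D3(BJ)/def2-SVP. Inside the old heterodiene stand a bond order of 1.37 for C2-C6 at the transition state, a bond order of 1.41 for C3-C2 and a bond order of 1.47 for C6-O8. The old alkene shows a bond order of 1.37 for C9-C1. The two new bonds show a bond order of 0.43 for C3-C9 and a bond order of 0.32 for O8-C1. C3-C9 stands at 44% of its change in bond order, and O8-C1 stands at 35% of its change in bond order. On average the two forming bonds stand at 39% of their change in bond order. The blind forecast that the transition state would be central does not hold: the saddle point is early.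

Does charge pass from one molecule to the other on the way there? Partner B has given up 0.21 e of charge at the transition state, and partner A has taken up 0.21 e of charge at the transition state. Atom by atom, the structures set -0.11 e on C1 at the reactant end of the path beside 0.02 e on C1 at the transition state. At the oxygen the charge runs from -0.38 e on O8 at the reactant end of the path to -0.43 e on O8 at the transition state.

Energies remain, and for them a convention is needed: unless the sentence names something else, read every energy as electronic energy at ωB97X-D/def2-TZVP on geometries from B3LYP-D3(BJ)/def2-SVP in the gas phase and every barrier as measured from the complex of the two partners.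

Which pair of frontier orbitals lies closer? Partner B offers the HOMO of partner B at -5.7 eV at B3LYP-D3(BJ)/def2-SVP, and partner A offers the LUMO of partner A at -2.7 eV at B3LYP-D3(BJ)/def2-SVP. The gap from the HOMO of partner A to the LUMO of partner B at B3LYP-D3(BJ)/def2-SVP, 7.1 eV, is larger than the gap from the HOMO of partner B to the LUMO of partner A at B3LYP-D3(BJ)/def2-SVP, 3.0 eV.

What does the whole step deliver once the ring stands? For the full path the calculation gives a reaction energy of -27.1 kcal/mol in electronic energy between the minima at the two ends of the path at ωB97X-D/def2-TZVP//B3LYP-D3(BJ)/def2-SVP in the gas phase.

What does it cost to bend both molecules into the shape of the saddle point? The electronic distortion energy of partner A at B3LYP-D3(BJ)/def2-SVP in the gas phase, 17.6 kcal/mol, is larger than that of partner B, 12.7 kcal/mol. The 17.6 kcal/mol of electronic energy to distort partner A, the 12.7 kcal/mol of electronic energy to distort partner B and the electronic interaction energy of -15.9 kcal/mol between them add up to the barrier of 14.4 kcal/mol in electronic energy above the separated molecules at B3LYP-D3(BJ)/def2-SVP in the gas phase.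

How high, then, is the climb from the complex? The step comes out with a barrier of 27.8 kcal/mol in electronic energy above the complex of the two partners at ωB97X-D/def2-TZVP//B3LYP-D3(BJ)/def2-SVP in the gas phase. The blind forecast of 22.0 kcal/mol for the barrier in electronic energy above the complex of the two partners at ωB97X-D/def2-TZVP//B3LYP-D3(BJ)/def2-SVP in the gas phase proved 5.8 kcal/mol too low.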